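`[CH2:1]=[CH:2][CH:7]=[CH2:5].Clc1ccccc1[CH:9]=[O:3]`

The chain ends C1 and C5 of `[CH2:1]=[CH:2][CH:7]=[CH2:5]` carry only hydrogen atoms, and the carbonyl carbon C9 of `Clc1ccccc1[CH:9]=[O:3]` carries a chlorine-substituted benzene ring. The reaction `[CH2:1]=[CH:2][CH:7]=[CH2:5].Clc1ccccc1[CH:9]=[O:3]>>Clc1ccccc1[C@H:9]1[CH2:1][CH:2]=[CH:7][CH2:5][O:3]1` links these two partners: C1-C9 and C5-O3 form, and a six-membered ring closes. In the same reaction C2-C7 rises to a double bond, while C1-C2, C7-C5 and C9-O3 each drop to a single bond. The acetoxy member `CC(=O)O/[CH:5]=[CH:7]/[CH:2]=[CH2:1]` differs in one group: an acetoxy group stands on C5 through its oxygen, in place of one hydrogen. The change therefore sits on an atom that takes up a new bond, and the aldehyde is the same in both members.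

The forecaster reasoned that donation from the diene into the carbonyl would govern the reaction. It expected C5 to take on cationic character in the transition state. The forecaster argued that the acetoxy oxygen would place a lone pair on that atom. The forecaster thought that this oxygen would also raise the occupied orbital of the diene. The forecaster judged that any cost at the substituted end would weigh less than this electronic gain. It expected the acetoxy member to have the lower barrier, and it expected the unsubstituted butadiene to lie clearly higher.

Unless the sentence names something else, read every energy as electronic energy at ωB97M-V/def2-TZVP on geometries from B3LYP-D3(BJ)/def2-SVP in the gas phase and every barrier as measured from the separated molecules. On the two barriers, the blind forecast that the acetoxy member would have the lower barrier holds: the barrier in electronic energy above the separated molecules at ωB97M-V/def2-TZVP//B3LYP-D3(BJ)/def2-SVP in the gas phase for the acetoxy member, 17.9 kcal/mol, is lower than that for the hydrogen member, 23.3 kcal/mol. Side by side, the barrier in electronic energy above the separated molecules at ωB97M-V/def2-TZVP//B3LYP-D3(BJ)/def2-SVP in the gas phase of the acetoxy member lies 5.4 kcal/mol below that of the hydrogen member. The blind forecast of 3.0 kcal/mol for the gap by which the acetoxy member would lie below the other, both barriers taken in electronic energy above the separated molecules at ωB97M-V/def2-TZVP//B3LYP-D3(BJ)/def2-SVP in the gas phase, came out 2.4 kcal/mol too small.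

Each transition state is endo, and its reacting atoms form a ring of six atoms. Bond orders are Wiberg bond orders in the IAO basis, at B3LYP-D3(BJ)/def2-SVP. The transition state is central in both members. The group stands on C5. The bond to examine there is C5-O3. In the optimised structures, C5-O3 at the transition state of the acetoxy member, 2.00 Å, is longer than that bond at the transition state of the hydrogen member, 1.96 Å. For the progress of this bond, the share of its change in bond order that C5-O3 has made at the transition state of the hydrogen member, 42%, is larger than that at the transition state of the acetoxy member, 34%.

The other new bond, C1-C9, forms at the end that carries hydrogen atoms in both members. At this end, C1-C9 at the transition state of the acetoxy member, 2.04 Å, is shorter than that bond at the transition state of the hydrogen member, 2.09 Å. In bond order, the share of its change in bond order that C1-C9 has made at the transition state of the hydrogen member, 45%, and that at the transition state of the acetoxy member, 48%, are about the same. Within the hydrogen member alone, C1-C9 and C5-O3 are about equally far along at the transition state of the hydrogen member.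

The products are `Clc1ccccc1[C@H]1CC=CCO1` and `CC(=O)O[C@@H]1C=CC[C@H](c2ccccc2Cl)O1`, each with the new six-membered ring. For the overall step, the reaction energy in electronic energy between the separate, relaxed molecules of the two sides at ωB97M-V/def2-TZVP//B3LYP-D3(BJ)/def2-SVP in the gas phase for the hydrogen member, -26.5 kcal/mol, is higher than that for the acetoxy member, -29.5 kcal/mol.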